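Student: Which atoms react in this azide and this alkyne, and what should I carry away about the barrier?

Tutor: Take the drawing first, with an eye on the groups at the reacting atoms: `COC[N:7]=[N+:1]=[N-:5].COC(=O)C[C:2]#[CH:9]>>COC[n:7]1[n:1][n:5][cH:9][c:2]1CC(=O)OC`. As drawn, from left to right, this step is a 1,3-dipolar cycloaddition of an azide to an alkyne. The azide is methoxymethyl azide: its chain of three nitrogens runs N7, N1, N5, with the positive formal charge on N1 and the negative one on N5. N7 carries a methylene group, and that methylene bears the methoxy oxygen. The alkyne is a methyl ester with a terminal triple bond. That triple bond joins C2 and C9: C9 is the terminal carbon with one hydrogen, and C2 carries a methylene group that leads to the methyl ester group. Two bonds form, N7-C2 and N5-C9. They join the two molecules into a five-membered ring of N7, N1, N5, C9 and C2, and C2-C9, a triple bond in the alkyne, is a ring bond in the product. The methoxymethyl group on N7 and the ester-bearing methylene on C2 stand on neighbouring ring atoms.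

The zero of every barrier is the separated molecules; the geometries are those optimised in the gas phase, and a solvent model enters by single-point energies on them; one level serves throughout, B3LYP-D3(BJ)/def2-SVP, and the energies are electronic. For this step a barrier of 10.5 kcal/mol in the gas phase stands beside one of 13.8 kcal/mol in a conductor-like polarizable continuum model of acetonitrile, and the shift is +3.3 kcal/mol. Across the 486 steps counted in this class, the shifts centre on a median of +2.0 kcal/mol, with eight of ten inside +1.0 kcal/mol to +3.1 kcal/mol; this step, itself counted, lies above that span. For a further step that belongs to this class, add 2.0 kcal/mol to the value in the gas phase, and the result estimates that step's barrier in the conductor-like model of acetonitrile, the margin being 1.1 kcal/mol, the farthest that the span runs from its median; what the margin covers is the shift's spread among the counted steps, not a model's error; more than half of the median shift is margin here (1.1 kcal/mol of 2.0 kcal/mol): the direction carries to a further step, the size much less so. On the present step 10.5 kcal/mol plus 2.0 kcal/mol comes out at 12.5 kcal/mol, and the calculation in the conductor-like model of acetonitrile has 13.8 kcal/mol, and that leaves 1.3 kcal/mol, outside the margin; without the 2.0 kcal/mol of the rule the gap is 3.3 kcal/mol.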